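`C=CC[N:5]=[N+:1]=[N-:3].C[C:7]#[C:6]Br`

Two bonds have to be made here: N5-C7 forms and N3-C6 forms. Nothing on the drawing has to be broken outright, and neither partner gives up an atom. Three other bonds stay in place with their order going down: N5-N1 and N1-N3 go from the double bonds drawn in the azide to ring bonds, and C7-C6 goes from the triple bond of the alkyne to a ring bond. Written out with the labels, the reaction is `C=CC[N:5]=[N+:1]=[N-:3].C[C:7]#[C:6]Br>>C=CC[n:5]1[n:1][n:3][c:6](Br)[c:7]1C`.

Now the two partners, as a chemist draws them. The azide is allyl azide, `C=CC[N:5]=[N+:1]=[N-:3]`: three nitrogens in a row, N5, N1 and N3, with the formal positive charge on the central N1 and the formal negative charge on the terminal N3. N5 carries the allyl group, whose methylene is bonded straight to N5 and whose carbon-carbon double bond stands at the outer end of the chain. That double bond is drawn the same on both sides of the arrow. The other partner is bromopropyne, `C[C:7]#[C:6]Br`. Its two alkyne carbons each carry one group: C6 has the bromine and C7 has the methyl group, and neither carbon has a hydrogen.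

The product is `C=CC[n:5]1[n:1][n:3][c:6](Br)[c:7]1C`, a triazole. Its five-membered ring reads N5, N1, N3, C6, C7 and back to N5, and it is drawn with no formal charges. The allyl group stays on N5. The methyl group stays on C7, the ring neighbour of N5, and the bromine stays on C6, the ring neighbour of N3. N1 and N3 carry no group, so the three substituents occupy three adjacent ring positions: allyl, methyl, bromine.

For this reaction's class there is a card, counted over 56 reactions that we computed ourselves; as drawn, each is a 1,3-dipolar cycloaddition of an azide to an alkyne, and each has a path that joins its two ends; all of them pair an azide with an internal alkyne or ethyne. The level is ωB97M-V/def2-TZVP//B3LYP-D3(BJ)/def2-SVP in the gas phase, the energies are electronic, and a barrier counts from the separated molecules. From 15.1 kcal/mol to 21.6 kcal/mol run the middle eight tenths of the card's barriers; the median of all is 20.0 kcal/mol. Tried on its own members, each left out in turn, the median of the others misses the calculated barrier by 2.0 kcal/mol on the mean; 75% of these estimates lie within two kcal/mol. Made without this reaction, the estimate is 19.9 kcal/mol. Calculated, the barrier is 20.6 kcal/mol. Against the card's middle eight tenths this barrier lies inside the span. The estimate is 0.7 kcal/mol too low; this miss is smaller than the card's mean error, 2.0 kcal/mol. At the saddle point, for N5-C7 the card's middle eight tenths run from 2.15 Å to 2.30 Å, the card's estimate is 2.23 Å, the calculated length 2.22 Å; for N3-C6 the card's middle eight tenths run from 2.12 Å to 2.25 Å, the card's estimate is 2.16 Å, the calculated length 2.21 Å. Judged by how far the bond changes have come, the transition state is early.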